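`COC(=O)c1ccc([C:4](=[O:3])[SiH3:2])cc1`

Student: What has to happen in this molecule for the silicon to get from carbon to oxygen?

Tutor: One bond has to be made, Si2-O3, and one has to be broken, Si2-C4, and you can read both off the reaction as drawn: `COC(=O)c1ccc([C:4](=[O:3])[SiH3:2])cc1>>COC(=O)c1ccc([C:4][O:3][SiH3:2])cc1`. The step drawn here, read from left to right, is a 1,2-shift of silicon from carbon to oxygen in an acylsilane.

Let us go through the drawing slowly. On the left, C4 is bonded to the ring and to Si2, and it has a double bond to O3. On the right, Si2 is bonded to O3, O3 is bonded to C4, and C4 is bonded to the ring and to O3 alone. So C4-O3 drops to a single bond. Si2 keeps its three hydrogens on both sides of the arrow. The ring and the ester group, which stands opposite C4 on that ring, are drawn alike on both sides. The atoms to keep your eye on are therefore Si2, O3 and C4. O3 and C4 are neighbours on both sides, so silicon passes from one atom to the atom next to it.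

The drawing stops at the two ends. For the path between them we turn to the calculation, and two conventions come first. For all that comes, the level is B3LYP-D3(BJ)/def2-SVP in the gas phase and the energies are given in electronic energy, unless something else is named; a barrier is counted from the minimum at the reactant end of the path. And by bond order is meant the Wiberg bond order in the IAO basis, by charge the IAO charge.

The path runs in one stage. Positions below count along the stretch in which the bonds change, which is one part of the whole path.

Look at the distances from Si2 to O3 and to C4: at 3% of the stretch of the path in which the bonds change the electronic energy at B3LYP-D3(BJ)/def2-SVP in the gas phase is 28.4 kcal/mol above the minimum at the reactant end of the path, with Si2-O3 at 2.16 Å (bond order 0.13), Si2-C4 at 1.92 Å (0.83).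

Where does the transition state lie? The transition state lies at 42% of the stretch of the path in which the bonds change. How far have the two drawn bonds changed at that point? The two forming and breaking bonds have made 58% of their change in bond order at the transition state, on average: by that measure (under 40% early, over 60% late) it is central; where it lies on the way, in per cent of the stretch, is another measure.

How high is it? The calculation finds a barrier of 35.5 kcal/mol in electronic energy above the minimum at the reactant end of the path at B3LYP-D3(BJ)/def2-SVP in the gas phase. Beside that stands a barrier of 28.8 kcal/mol in electronic energy above the minimum at the reactant end of the path at ωB97M-V/def2-TZVP//B3LYP-D3(BJ)/def2-SVP in the gas phase.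

And beyond the transition state, where do Si2-O3 and Si2-C4 stand? At 74% of the stretch of the path in which the bonds change the electronic energy at B3LYP-D3(BJ)/def2-SVP in the gas phase is 34.4 kcal/mol above the minimum at the reactant end of the path, with Si2-O3 at 1.75 Å (bond order 0.60), Si2-C4 at 2.28 Å (0.24). The step as drawn has a reaction energy in electronic energy between the minima at the two ends of the path at B3LYP-D3(BJ)/def2-SVP in the gas phase that comes to 33.0 kcal/mol.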